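Start with the groups at the reacting atoms, and keep the drawing in front of you: `Cl[C:1]1=[CH:3][CH2:6][CH2:9][CH:10]=[CH:5]1.C[C:7]#[C:8]C>>Cl[c:1]1[cH:3][cH:6][cH:9][cH:10][cH:5]1.C/[CH:7]=[CH:8]\C`. The step drawn here, read from left to right, is a transfer of two hydrogens from a cyclohexadiene to an alkyne, drawn as one step.

What stands on the left? One molecule is a six-membered ring with one chlorine substituent. The chlorine stands on C1, and the ring's double bonds are C1-C3 and C10-C5, linked through C5-C1. What sits at the reacting ring carbons? C6 and C9 are bonded to each other, and each carries two hydrogens: H6 is one of the pair on C6, H9 one of the pair on C9. The other ring neighbour of C6 is C3, and that of C9 is C10; C3 and C10 each bear one hydrogen. The partner is a four-carbon alkyne: C7 and C8 share the triple bond, and each carries one methyl group.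

And on the right? You find chlorobenzene and the cis alkene, with its two methyl groups cis across C7-C8. H6 passes from C6 to C7: H6-C7 is a new bond, and H6-C6 is lost. H9 passes from C9 to C8: H9-C8 forms, and C9-H9 breaks. C7-C8, a triple bond on the left, is a double bond on the right. All six ring bonds of chlorobenzene are drawn alike, as a benzene ring.

Both levels are run on one set of geometries, from B3LYP-D3(BJ)/def2-SVP; electronic energies in the gas phase are used throughout; by reaction energy is meant the difference between the separate, relaxed molecules of the two sides. From B3LYP-D3(BJ)/def2-SVP to B3LYP-D3(BJ)/def2-TZVP this step's reaction energy goes from -47.5 kcal/mol to -46.3 kcal/mol; the shift is +1.2 kcal/mol. Within the class, over 46 counted steps, the shift has its median at +0.9 kcal/mol; +0.6 kcal/mol to +1.4 kcal/mol holds eight of ten; this step, not one of those counted, lies inside that span. Given a further step of the class, the estimate of the reaction energy at B3LYP-D3(BJ)/def2-TZVP is the value at B3LYP-D3(BJ)/def2-SVP plus 0.9 kcal/mol, usually to within 0.5 kcal/mol, that span's farthest reach from its median; it is the shift's spread that the margin measures: how near either level comes to the true value is another matter; in this class the margin exceeds half of the median shift (0.5 kcal/mol against 0.9 kcal/mol): eight of ten counted steps shift the same way, by anything from +0.6 kcal/mol to +1.4 kcal/mol, so the rule gives the direction rather than the size. This step by the rule: -47.5 kcal/mol plus 0.9 kcal/mol comes to -46.6 kcal/mol, against -46.3 kcal/mol at B3LYP-D3(BJ)/def2-TZVP, 0.3 kcal/mol away, inside the margin; if the 0.9 kcal/mol is left out, the gap comes to 1.2 kcal/mol.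

How often such an estimate holds was counted on some computed cases of the class; for further cases it may hold less often.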